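I begin with the drawing: `C[C:3]1=[N+:4]([O-:2])CCC1.CC[C:1]#[C:9]C>>CC[C:1]1=[C:9](C)[C@@:3]2(C)CCC[N:4]2[O:2]1`. C3 carries a methyl group and belongs to a five-membered ring that also holds N4. N4 bears O2, with a formal plus charge on N4 and a formal minus charge on O2. The alkyne has an ethyl group on C1 and a methyl group on C9. C3 has no hydrogen. I fix the changes now. C3-C9 forms. O2-C1 forms. C3-N4 drops to a single bond. The triple bond C9-C1 is left as a double bond in the new ring.

The step drawn here, read from left to right, is a 1,3-dipolar cycloaddition of a nitrone to an alkyne.

The forecaster reasoned that a fully substituted carbon at C3 would raise the barrier somewhat. It reasoned the same of an internal alkyne with alkyl groups on both ends. It argued that these groups would give no strong electronic push from either partner. The forecaster reasoned that trading a triple bond for a double bond plus two sigma bonds should make the reaction run downhill. It expected the charge separation of the nitrone to vanish as well, and it expected the new fused rings to take back part of the gain.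

Now I need an energy scale. What follows is electronic energy at ωB97M-V/def2-TZVP on geometries from B3LYP-D3(BJ)/def2-SVP in the gas phase, with each barrier counted from the separated molecules, wherever nothing else is named. The saddle point stands at a barrier of 16.3 kcal/mol above the separated molecules, in electronic energy at ωB97M-V/def2-TZVP//B3LYP-D3(BJ)/def2-SVP in the gas phase. The blind forecast of 18.0 kcal/mol for the barrier in electronic energy above the separated molecules at ωB97M-V/def2-TZVP//B3LYP-D3(BJ)/def2-SVP in the gas phase was 1.7 kcal/mol too high, which counts as a hit.

I keep the saddle point and change the kind of energy. Zero-point energy brings me to a barrier of 17.6 kcal/mol above the separated molecules, in electronic energy with zero-point energy at ωB97M-V/def2-TZVP//B3LYP-D3(BJ)/def2-SVP in the gas phase. Enthalpy comes next, with a barrier of 16.8 kcal/mol above the separated molecules, in enthalpy at ωB97M-V/def2-TZVP//B3LYP-D3(BJ)/def2-SVP in the gas phase. The free-energy count stands at a barrier of 31.9 kcal/mol above the separated molecules, in free energy (harmonic, 1 atm) at ωB97M-V/def2-TZVP//B3LYP-D3(BJ)/def2-SVP in the gas phase. The treatment of low modes after Grimme gives each vibration an entropy between that of a harmonic oscillator and that of a free rotor, closer to the rotor the softer the vibration, while zero-point energy and enthalpy stay harmonic. That treatment brings me to a barrier of 31.7 kcal/mol above the separated molecules, in free energy (low modes after Grimme, 1 atm) at ωB97M-V/def2-TZVP//B3LYP-D3(BJ)/def2-SVP in the gas phase. Switching the standard state gives a barrier of 29.8 kcal/mol above the separated molecules, in free energy (low modes after Grimme, 1 M) at ωB97M-V/def2-TZVP//B3LYP-D3(BJ)/def2-SVP in the gas phase. The harmonic treatment at that standard state shows a barrier of 30.0 kcal/mol above the separated molecules, in free energy (harmonic, 1 M) at ωB97M-V/def2-TZVP//B3LYP-D3(BJ)/def2-SVP in the gas phase.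

Now I ask where the count begins. So far it began at the separated molecules. The partners can also sit together at the reactant end of the path. From that start I read a barrier of 23.4 kcal/mol above the complex of the two partners, in electronic energy at ωB97M-V/def2-TZVP//B3LYP-D3(BJ)/def2-SVP in the gas phase. For free energy, that start carries a barrier of 25.6 kcal/mol above the complex of the two partners, in free energy (low modes after Grimme, 1 M) at ωB97M-V/def2-TZVP//B3LYP-D3(BJ)/def2-SVP in the gas phase.

I check how far apart the two zeros lie. Counted from the complex of the two partners the barrier in electronic energy at B3LYP-D3(BJ)/def2-SVP in the gas phase is 9.0 kcal/mol higher than counted from the separated molecules. One caution: in a basis of this size each partner borrows the other's basis functions once the two are close, which lowers the complex and the transition state by a few kcal/mol against the separated molecules (basis-set superposition).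

I turn to where the step leads. The step ends with a reaction energy of -37.1 kcal/mol between the minima at the two ends of the path, in electronic energy at ωB97M-V/def2-TZVP//B3LYP-D3(BJ)/def2-SVP in the gas phase. The geometry's own level shows a reaction energy of -33.0 kcal/mol between the minima at the two ends of the path, in electronic energy at B3LYP-D3(BJ)/def2-SVP in the gas phase. The two sides show a reaction energy of -46.5 kcal/mol between the separate, relaxed molecules of the two sides, in electronic energy at ωB97M-V/def2-TZVP//B3LYP-D3(BJ)/def2-SVP in the gas phase. The blind forecast of -39.0 kcal/mol for the reaction energy in electronic energy between the separate, relaxed molecules of the two sides at ωB97M-V/def2-TZVP//B3LYP-D3(BJ)/def2-SVP in the gas phase was 7.5 kcal/mol too high.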